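The question: for the step `C[Si](C)(C)C[C@H:9]1[CH2:6][CH2:5][C:1]1=O>>C[Si](C)(C)C[CH:9]=[CH2:6].O=[C:1]=[CH2:5]`, how high is the barrier, and how far does that number differ between the levels of theory applied to this one saddle point?

C5-C6 breaks and C9-C1 breaks, while C5-C1 rises to a double bond and C6-C9 rises to a double bond. The reactant `C[Si](C)(C)C[C@H:9]1[CH2:6][CH2:5][C:1]1=O` is a four-membered ring of C1, C5, C6 and C9, with the carbonyl oxygen on C1 and a trimethylsilylmethyl group on C9. Cutting those two ring bonds leaves two molecules: C1 and C5 with the oxygen make up `C=C=O`, and C6 and C9 with the trimethylsilylmethyl group's atoms make up `C=CC[Si](C)(C)C`. As drawn, from left to right, this step is a [2+2] cycloreversion of a cyclobutanone to a ketene and an alkene.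

The structures of the saddle point and of the minima on both sides were optimised at B3LYP-D3(BJ)/def2-SVP, and every other level here is a single point on those structures. Three questions are open. How high does the saddle point stand at the level of the optimisation? What reaction energy lies between the two sides there? And what do the other two levels give for these two quantities?

The level is B3LYP-D3(BJ)/def2-SVP in the gas phase and the energies are given in electronic energy, unless something else is named; a barrier is counted from the reactant at its lowest located minimum. For the saddle point of this step, the calculation gives a 52.8 kcal/mol barrier in electronic energy above the reactant at its lowest located minimum at B3LYP-D3(BJ)/def2-SVP in the gas phase. Between the two sides of the step comes a 27.7 kcal/mol reaction energy in electronic energy between the separate, relaxed molecules of the two sides at B3LYP-D3(BJ)/def2-SVP in the gas phase.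

Next in line is B3LYP-D3(BJ)/6-31G(d), where the basis set is exchanged and the functional stays. For the saddle point, this single point yields a 52.4 kcal/mol barrier in electronic energy above the reactant at its lowest located minimum at B3LYP-D3(BJ)/6-31G(d)//B3LYP-D3(BJ)/def2-SVP in the gas phase. For the two sides, the computed value is a 29.2 kcal/mol reaction energy in electronic energy between the separate, relaxed molecules of the two sides at B3LYP-D3(BJ)/6-31G(d)//B3LYP-D3(BJ)/def2-SVP in the gas phase. How far has the barrier shifted? In electronic energy in the gas phase, the change from B3LYP-D3(BJ)/def2-SVP to B3LYP-D3(BJ)/6-31G(d)//B3LYP-D3(BJ)/def2-SVP moves the barrier, counted from the reactant at its lowest located minimum, by 0.4 kcal/mol, which counts as about the same.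

The remaining level keeps the basis set of the optimisation and exchanges the functional. Its single point on the saddle point comes out as a 58.3 kcal/mol barrier in electronic energy above the reactant at its lowest located minimum at PBE0-D3(BJ)/def2-SVP//B3LYP-D3(BJ)/def2-SVP in the gas phase. The two sides of the step are then separated by a 36.1 kcal/mol reaction energy in electronic energy between the separate, relaxed molecules of the two sides at PBE0-D3(BJ)/def2-SVP//B3LYP-D3(BJ)/def2-SVP in the gas phase. And the shift of the barrier here? In electronic energy in the gas phase, the change from B3LYP-D3(BJ)/def2-SVP to PBE0-D3(BJ)/def2-SVP//B3LYP-D3(BJ)/def2-SVP raises the barrier, counted from the reactant at its lowest located minimum, by 5.5 kcal/mol.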